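Six atoms form the ring in which the bonds change in `C[C:4]([O:3][C@@H:5](c1ccc(C#N)cc1)[CH:6]=[CH2:1])=[CH2:2]>>C[C:4](=[O:3])[CH2:2][CH2:1]/[CH:6]=[CH:5]/c1ccc(C#N)cc1`: C2, C4, O3, C5, C6 and C1. In the reactant these atoms are an open chain, and a contact between its two methylene ends, C2 and C1, closes the ring. C4 also carries a methyl group, and C5 carries a phenyl ring with a cyano group in the para position. C2-C1 forms and O3-C5 breaks. C4-O3 rises to a double bond, C2-C4 drops to a single bond, C5-C6 rises to a double bond and C6-C1 drops to a single bond. As drawn, from left to right, this step is a Claisen-type [3,3]-sigmatropic rearrangement of an allyl vinyl or allyl aryl ether, sulfide or amine. At the saddle point the ring is a boat. How high is the barrier of this step? To which kind of energy does a quoted number belong, and from which point is it counted?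

Here the level is ωB97M-V/def2-TZVP//B3LYP-D3(BJ)/def2-SVP in the gas phase, energies are told in electronic energy and a barrier is measured from the reactant at its lowest located minimum, save where something else is named. In these terms the step carries a 33.8 kcal/mol barrier above the reactant at its lowest located minimum, in electronic energy at ωB97M-V/def2-TZVP//B3LYP-D3(BJ)/def2-SVP in the gas phase. Next in the series comes a 32.2 kcal/mol barrier above the reactant at its lowest located minimum, in electronic energy with zero-point energy at ωB97M-V/def2-TZVP//B3LYP-D3(BJ)/def2-SVP in the gas phase. The step then shows a 32.1 kcal/mol barrier above the reactant at its lowest located minimum, in enthalpy at ωB97M-V/def2-TZVP//B3LYP-D3(BJ)/def2-SVP in the gas phase. Free energy brings a 32.0 kcal/mol barrier above the reactant at its lowest located minimum, in free energy (harmonic, 1 atm) at ωB97M-V/def2-TZVP//B3LYP-D3(BJ)/def2-SVP in the gas phase. Treating the low modes leads to a 32.2 kcal/mol barrier above the reactant at its lowest located minimum, in free energy (low modes after Grimme, 1 atm) at ωB97M-V/def2-TZVP//B3LYP-D3(BJ)/def2-SVP in the gas phase.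

For dissolved species, the standard state of a free energy is the reference concentration at which each species is counted. On that scale the harmonic treatment gives a 32.0 kcal/mol barrier above the reactant at its lowest located minimum, in free energy (harmonic, 1 M) at ωB97M-V/def2-TZVP//B3LYP-D3(BJ)/def2-SVP in the gas phase. The treatment of low modes gives a 32.2 kcal/mol barrier above the reactant at its lowest located minimum, in free energy (low modes after Grimme, 1 M) at ωB97M-V/def2-TZVP//B3LYP-D3(BJ)/def2-SVP in the gas phase.

Going from electronic energy to electronic energy with zero-point energy at B3LYP-D3(BJ)/def2-SVP in the gas phase lowers the barrier, counted from the reactant at its lowest located minimum, by 1.6 kcal/mol. Going from electronic energy to free energy (harmonic, 1 atm) at B3LYP-D3(BJ)/def2-SVP in the gas phase lowers the barrier, counted from the reactant at its lowest located minimum, by 1.8 kcal/mol. Going from electronic energy to free energy (low modes after Grimme, 1 M) at B3LYP-D3(BJ)/def2-SVP in the gas phase lowers the barrier, counted from the reactant at its lowest located minimum, by 1.6 kcal/mol.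

All of these barriers start from the reactant at its lowest located minimum. The minimum at the reactant end of the path is a starting point of its own. Counted from it, the step carries a 27.4 kcal/mol barrier above the minimum at the reactant end of the path, in electronic energy at ωB97M-V/def2-TZVP//B3LYP-D3(BJ)/def2-SVP in the gas phase.

Where does the step lead? The product is a ketone with C5 and C6 joined by a double bond. The step has a reaction energy that comes to -28.6 kcal/mol between the minima at the two ends of the path, in electronic energy at ωB97M-V/def2-TZVP//B3LYP-D3(BJ)/def2-SVP in the gas phase. The calculation also gives a reaction energy that comes to -30.0 kcal/mol between the minima at the two ends of the path, in electronic energy at B3LYP-D3(BJ)/def2-SVP in the gas phase.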